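Here is the compound with its reacting atoms labelled: `FC(F)[C:2]1=[C:3](Cl)[CH2:9][N:1]=[N:8][CH2:6]1`. It is a six-membered ring of four carbons and two nitrogens. C2 carries a difluoromethyl group and C3 carries a chlorine, and these two carbons share the ring's carbon-carbon double bond. Next to C3 stands the methylene carbon C9, which is bonded to N1. N1 is double-bonded to N8. N8 is bonded to the other methylene carbon, C6, and C6 is bonded to C2, which brings us back to where we began.

The equation says what is to come out of this ring: `FC(F)[C:2]1=[C:3](Cl)[CH2:9][N:1]=[N:8][CH2:6]1>>FC(F)[C:2]([C:3](Cl)=[CH2:9])=[CH2:6].[N:1]#[N:8]`.

As drawn, from left to right, this step is a retro-Diels-Alder loss of dinitrogen from a 3,6-dihydropyridazine to a diene.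

Read across the arrow and count what has to change. C9-N1 breaks. C6-N8 breaks. N8-N1 goes from a double bond to a triple bond, and the two nitrogens leave as a molecule of their own, `N#N`. C9-C3 rises to a double bond. C2-C6 rises to a double bond. C3-C2 drops to a single bond. The four carbons stay joined as a chain, and what remains is `[CH2:9]=[C:3](Cl)[C:2](=[CH2:6])C(F)F`. The chlorine on C3 and the difluoromethyl group on C2 stay where they are in both drawings, and neither appears among the changing bonds. That makes six bonds to follow, and the two carbon-nitrogen bonds are the ones that come apart.

Three things are open for anyone who wants this diene out of this ring. How high is the climb? Where along the path does the transition state lie? And do C9-N1 and C6-N8 change together or one after the other?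

Numbers need a footing: what follows is electronic energy at B3LYP-D3(BJ)/def2-SVP in the gas phase wherever nothing else is named, with each barrier counted from the minimum at the reactant end of the path. For the bonds, bond orders are Wiberg bond orders in the IAO basis and charges are IAO charges.

Go now to a point on the climb and look at the two carbon-nitrogen bonds, and at the bond order each one has there. At 24% of the stretch of the path in which the bonds change the electronic energy at B3LYP-D3(BJ)/def2-SVP in the gas phase is 10.5 kcal/mol above the minimum at the reactant end of the path, with C9-N1 at 1.84 Å (bond order 0.63), C6-N8 at 1.71 Å (0.71).

Next, look for the top of the climb. The transition state lies at 31% of the stretch of the path in which the bonds change, and judged by how far the bond changes have come, the transition state is central.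

The height of that top is the figure to write in the notebook. The calculation has a barrier in electronic energy above the minimum at the reactant end of the path at B3LYP-D3(BJ)/def2-SVP in the gas phase that comes to 11.2 kcal/mol. Alongside it stands a barrier in electronic energy above the minimum at the reactant end of the path at ωB97M-V/def2-TZVP//B3LYP-D3(BJ)/def2-SVP in the gas phase that comes to 13.7 kcal/mol.

That leaves the question of the two bonds that break, and each has its own marker along the path. C9-N1 is half changed at 35% of the stretch of the path in which the bonds change, and C6-N8 is half changed at 40% of that stretch. Along the path the bonds change in one stage.

Now go on past the top to the other side and look at the same two bonds again. What is left of C9-N1 and C6-N8 at that spot, and where does the energy stand?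

At 97% of the stretch of the path in which the bonds change the electronic energy at B3LYP-D3(BJ)/def2-SVP in the gas phase is 18.2 kcal/mol below the minimum at the reactant end of the path, with C9-N1 at 2.53 Å (bond order 0.05), C6-N8 at 2.48 Å (0.06). At 97% of that stretch the path is not yet at its end: the energy there lies 12.5 kcal/mol above the minimum at the product end of the path. The step carries a -30.7 kcal/mol reaction energy in electronic energy between the minima at the two ends of the path at B3LYP-D3(BJ)/def2-SVP in the gas phase. B3LYP-D3(BJ)/def2-SVP puts this step's reaction energy too high: on the same geometries ωB97M-V/def2-TZVP gives -35.7 kcal/mol.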